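Read from its structures, the step `FC(F)(F)[C:3]([CH2:6][C@@H:9](c1ccccc1)[CH:7]=[CH2:1])=[CH2:4]>>FC(F)(F)[C:3](=[CH2:6])[CH2:4][CH2:1]/[CH:7]=[CH:9]/c1ccccc1` has a trifluoromethyl group on C3 and a phenyl group on C9. Apart from these two groups, the reacting carbons carry hydrogen alone: C1, C4 and C6 are methylene carbons, C7 bears one hydrogen, and C9 bears one hydrogen beside its phenyl group. The reactant `[CH2:1]=[CH:7][C@@H:9]([CH2:6][C:3](=[CH2:4])C(F)(F)F)c1ccccc1` holds two carbon-carbon double bonds, C3-C4 and C1-C7, and the single bonds C6-C3, C9-C6 and C7-C9 link them. Counted along the chain, C4, C3, C6, C9, C7 and C1 make six carbons, with a methylene end at each terminus. C9 is the one stereocentre drawn in the reactant.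

The product `[CH2:6]=[C:3]([CH2:4][CH2:1]/[CH:7]=[CH:9]/c1ccccc1)C(F)(F)F` holds the same atoms, so the step is an isomerisation, and neither side bears a formal charge. Set against the reactant, the product shows that C1-C4 forms, joining the two methylene ends, and that C9-C6 breaks. C7-C9 rises to a double bond, which carries the phenyl group and is drawn trans. C6-C3 rises to a double bond, which makes C6 a methylene end and keeps the trifluoromethyl group on an alkene carbon. C1-C7 drops to a single bond, and C3-C4 drops to a single bond. C9 is an alkene carbon in the product, and the stereocentre of the reactant is gone. At the saddle point the reacting atoms form a ring of six atoms, in a chair. What remains for the calculation is the height of that saddle point.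

Each number in a solvent rests on single points at the gas-phase geometries, in electronic energy at B3LYP-D3(BJ)/def2-SVP, and is set against the gas phase; the barrier is counted from the minimum at the reactant end of the path; up to 0.5 kcal/mol counts as about the same. The calculation gives a barrier of 25.5 kcal/mol in the gas phase. With the conductor-like model, acetonitrile leaves the barrier unchanged to the tenth of a kcal/mol; toluene leaves it unchanged to the tenth of a kcal/mol: both count as about the same as in the gas phase. With SMD, acetonitrile lowers the barrier by 0.5 kcal/mol; toluene lowers it by 0.5 kcal/mol: both count as about the same as in the gas phase. Which of the two continuum models is used, the conductor-like one or SMD, moves the barrier by no more than 0.5 kcal/mol for either solvent. By charge is meant the IAO charge. The labelled atoms are the six chain carbons C1, C3, C4, C6, C7 and C9 as drawn, and at them C1-C4 forms, C9-C6 breaks, C7-C9 and C6-C3 rise to double bonds, and C1-C7 and C3-C4 drop to single bonds. Signs aside, the labelled atoms bear about as much charge at the transition state as at the reactant end of the path. Of every 100 steps computed alike whose labelled atoms bear about as much charge, signs aside, at the transition state, acetonitrile in the conductor-like model lowers the barrier in 48, leaves it about the same in 35 and raises it in 17: this step is one of the 35 with about the same barrier; in SMD acetonitrile leaves this step's barrier about the same.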